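`NCC(=O)C[C:9]([O:4][CH3:6])=[CH2:7]`

Notes to self on this fragmentation. Bonds that change as drawn: C6-H6 breaks, C9-O4 breaks, C7-H7 breaks, and H6-H7 forms. That is three bonds that break and one that forms. The whole step is `NCC(=O)C[C:9]([O:4][CH3:6])=[CH2:7]>>NCC(=O)C[C:9]#[CH:7].[O:4]=[CH2:6].[H][H]`.

Reading the reactant `NCC(=O)C[C:9]([O:4][CH3:6])=[CH2:7]`: C9 carries the methoxy oxygen O4 and is double-bonded to the terminal carbon C7. O4 holds the methyl carbon C6, and H6 is one of the hydrogens on C6. H7 is one of the two hydrogens on C7. Going round from H6 through C6, O4, C9 and C7 to H7 gives a chain of six atoms, and the new bond H6-H7 joins its two ends. At the saddle point the reacting atoms form a ring of six atoms.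

What comes out: once O4 has left C9, C6-O4 rises to a double bond, which gives `[CH2:6]=[O:4]`. C9-C7 goes from the drawn double bond to the drawn triple bond in `[CH:7]#[C:9]CC(=O)CN`. H6 and H7 leave as `[H][H]`. The aminoketone side chain on C9 is drawn the same on both sides of the arrow.

One molecule turns into three fragments. How high is the barrier, what does the step cost from end to end, and how does the number depend on the level that is asked?

Convention for everything below: energies are given in electronic energy at B3LYP-D3(BJ)/def2-SVP in the gas phase, unless something else is named, and a barrier is counted from the minimum at the reactant end of the path. The saddle point and the minima on both sides were optimised at that level, and every other level is a single point on those structures.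

At the geometry's own level the calculation gives a 92.9 kcal/mol barrier in electronic energy above the minimum at the reactant end of the path at B3LYP-D3(BJ)/def2-SVP in the gas phase. From end to end the step comes with a 62.4 kcal/mol reaction energy in electronic energy between the minima at the two ends of the path at B3LYP-D3(BJ)/def2-SVP in the gas phase.

What does the dispersion term do here? Leaving it out yields a 93.9 kcal/mol barrier in electronic energy above the minimum at the reactant end of the path at B3LYP/def2-SVP//B3LYP-D3(BJ)/def2-SVP in the gas phase. For the term itself, at B3LYP-D3(BJ)/def2-SVP, in electronic energy, the D3(BJ) dispersion term moves the barrier, counted from the minimum at the reactant end of the path, by 1.0 kcal/mol, which counts as about the same. The matching end-to-end value is a 61.1 kcal/mol reaction energy in electronic energy between the minima at the two ends of the path at B3LYP/def2-SVP//B3LYP-D3(BJ)/def2-SVP in the gas phase.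

Next level in my list: I find a 99.2 kcal/mol barrier in electronic energy above the minimum at the reactant end of the path at M06-2X/def2-TZVP//B3LYP-D3(BJ)/def2-SVP in the gas phase. As for the shift, going from B3LYP-D3(BJ)/def2-SVP to M06-2X/def2-TZVP//B3LYP-D3(BJ)/def2-SVP, in electronic energy in the gas phase, raises the barrier, counted from the minimum at the reactant end of the path, by 6.4 kcal/mol. Beside it stands a 62.0 kcal/mol reaction energy in electronic energy between the minima at the two ends of the path at M06-2X/def2-TZVP//B3LYP-D3(BJ)/def2-SVP in the gas phase.

Final level: here the step has a 98.1 kcal/mol barrier in electronic energy above the minimum at the reactant end of the path at ωB97M-V/def2-TZVP//B3LYP-D3(BJ)/def2-SVP in the gas phase and a 61.7 kcal/mol reaction energy in electronic energy between the minima at the two ends of the path at ωB97M-V/def2-TZVP//B3LYP-D3(BJ)/def2-SVP in the gas phase. Against the geometry's own level, going from B3LYP-D3(BJ)/def2-SVP to ωB97M-V/def2-TZVP//B3LYP-D3(BJ)/def2-SVP, in electronic energy in the gas phase, raises the barrier, counted from the minimum at the reactant end of the path, by 5.3 kcal/mol.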